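`CC(C)(C)[C:2](=[CH2:6])[CH2:1][Se@@:3](C)=[O:8]`

A tert-butyl group sits on C2 and a methyl group sits on Se3, the atom that also carries O8, in the reaction `CC(C)(C)[C:2](=[CH2:6])[CH2:1][Se@@:3](C)=[O:8]>>CC(C)(C)[C:2]([CH2:6][O:8][Se:3]C)=[CH2:1]`. The step drawn here, read from left to right, is a [2,3]-sigmatropic rearrangement of an allylic sulfoxide or selenoxide (the Mislow-Evans type). The reactant is an allylic selenoxide. In it, C1 is a methylene carbon bonded to Se3, C2 is the inner alkene carbon, and C6 is the terminal methylene carbon of the double bond to C2. Se3 bears O8 through a double bond, and the drawing gives Se3 a defined configuration. The product is the selenenate ester of an allylic alcohol. In this molecule, C2 carries the tert-butyl group, a double bond to the terminal methylene carbon C1, and a single bond to C6. C6 is bonded to O8, and O8 is bonded to Se3, which also carries the methyl group and is drawn with no configuration. Both molecules are drawn without formal charges. The new bond on the product side is C6-O8, and the bond that is gone is C1-Se3. C2-C1 rises to a double bond, C6-C2 drops to a single bond, and Se3-O8 drops to a single bond. All energies are electronic energies in the gas phase; only the level of the energy changes: the geometries are those of B3LYP-D3(BJ)/def2-SVP; each reaction energy is taken between the reactant and the product, each at its lowest located minimum. This step's reaction energy reads -16.6 kcal/mol at M06-2X/def2-TZVP and -15.6 kcal/mol at ωB97M-V/def2-TZVP; the shift is +1.0 kcal/mol. Within the class, over 139 counted steps, the shift has a median of +1.4 kcal/mol, eight of ten from 0.0 kcal/mol to +2.2 kcal/mol; this step, one of those counted, lies inside that span. For a further step of this class, the class's rule gives its reaction energy at ωB97M-V/def2-TZVP as the one at M06-2X/def2-TZVP plus 1.4 kcal/mol, with a margin of 1.4 kcal/mol, that span's farthest reach from its median; it is the shift's spread that the margin measures: how near either level comes to the true value is another matter. This step by the rule: -16.6 kcal/mol plus 1.4 kcal/mol comes to -15.2 kcal/mol; at ωB97M-V/def2-TZVP the calculation gives -15.6 kcal/mol, 0.4 kcal/mol away, inside the margin.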